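Two bonds have to be made in `CS(=O)(=O)[N:1]=[N+:2]=[N-:7].FC(F)[C:4]#[CH:5]>>CS(=O)(=O)[n:1]1[n:2][n:7][cH:5][c:4]1C(F)F`: N1-C4 and N7-C5, and the drawing shows none that breaks. N1 carries the methanesulfonyl group and is joined to N2, which in turn is joined to the terminal N7. C4 carries the difluoromethyl group, and C5 carries the hydrogen of the alkyne end. So the nitrogen with the sulfonyl group ends up bonded to the carbon with the difluoromethyl group. The product has a five-membered ring of three nitrogens and two carbons. C4-C5, drawn as a triple bond in the alkyne, stands in that ring on the right-hand side. As drawn, from left to right, this step is a 1,3-dipolar cycloaddition of an azide to an alkyne.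

The saddle point and the minima on both sides were optimised at B3LYP-D3(BJ)/def2-SVP, and each other level here is a single point on those structures. Three questions are open. How high does the saddle point stand above the separated azide and alkyne at the level that located it? What does the reaction energy come to there? How far do these numbers differ when the structures stay as they are and the level changes?

Energies are given in electronic energy at B3LYP-D3(BJ)/def2-SVP in the gas phase and a barrier is counted from the separated molecules, unless something else is named. For the saddle point, the calculation gives a 9.6 kcal/mol barrier at B3LYP-D3(BJ)/def2-SVP in the gas phase, in electronic energy, above the separated molecules. Across the step as a whole there is a reaction energy of -70.9 kcal/mol at B3LYP-D3(BJ)/def2-SVP in the gas phase, in electronic energy, between the separate, relaxed molecules of the two sides.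

Now the first single point. The structures taken to PBE0-D3(BJ)/def2-TZVP carry a 14.9 kcal/mol barrier at PBE0-D3(BJ)/def2-TZVP//B3LYP-D3(BJ)/def2-SVP in the gas phase, in electronic energy, above the separated molecules. For the two sides of the step, the calculation arrives at a reaction energy of -70.4 kcal/mol at PBE0-D3(BJ)/def2-TZVP//B3LYP-D3(BJ)/def2-SVP in the gas phase, in electronic energy, between the separate, relaxed molecules of the two sides. From B3LYP-D3(BJ)/def2-SVP to PBE0-D3(BJ)/def2-TZVP//B3LYP-D3(BJ)/def2-SVP the barrier, counted from the separated molecules, rises by 5.3 kcal/mol; both barriers are in electronic energy in the gas phase.

The remaining single point uses another functional and another basis set. Here the saddle point comes out with a 16.7 kcal/mol barrier at ωB97X-D/6-311+G(d,p)//B3LYP-D3(BJ)/def2-SVP in the gas phase, in electronic energy, above the separated molecules. The two sides of the step are separated by a reaction energy of -69.2 kcal/mol at ωB97X-D/6-311+G(d,p)//B3LYP-D3(BJ)/def2-SVP in the gas phase, in electronic energy, between the separate, relaxed molecules of the two sides. From B3LYP-D3(BJ)/def2-SVP to ωB97X-D/6-311+G(d,p)//B3LYP-D3(BJ)/def2-SVP the barrier, counted from the separated molecules, rises by 7.1 kcal/mol; both barriers are in electronic energy in the gas phase.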